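Notes to self on a pair of ring closures that differ in one group. Start with the drawings. The hydrogen member starts from `N[C:8](N)=[CH:4]C[C:9](=O)[OH:2]`, the methyl member from `C[C:4](C[C:9](=O)[OH:2])=[C:8](N)N`. In both, C8 carries two amino groups and is drawn with a double bond to C4. C4 is joined through a methylene group to the carboxyl carbon C9, and C9 holds the hydroxyl oxygen O2. The labelled reaction of the hydrogen member is `N[C:8](N)=[CH:4]C[C:9](=O)[OH:2]>>N[C:8](N)([OH:2])[C@@H:4]1C[C:9]1=O`. C9-C4 forms, and the product has a three-membered ring with a ketone carbon in it. C8-O2 forms and C9-O2 breaks, so the hydroxyl group ends up on the carbon with the two amino groups. C8-C4 drops to a single bond. The varied group sits directly on C4, an atom that receives a new bond.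

What would one expect from the structures alone? The forecaster reasoned that a methyl group on C4 would push electron density into that carbon and make it the better nucleophile toward C9. It reasoned that the methyl group would also compress the angle at C4 and press the carboxyl arm toward the reacting centre. Against this, the forecaster thought that a fully substituted ring carbon would cost something and that the extra alkyl group would stabilise the starting alkene. The forecaster judged that the first two effects should prevail, and it expected the methyl member to have the lower barrier by a small margin.

For the energies, what follows is electronic energy at ωB97M-V/def2-TZVP on geometries from B3LYP-D3(BJ)/def2-SVP in the gas phase wherever nothing else is named, with each barrier counted from the minimum at the reactant end of the path. The blind forecast that the methyl member would have the lower barrier holds: the barrier in electronic energy above the minimum at the reactant end of the path at ωB97M-V/def2-TZVP//B3LYP-D3(BJ)/def2-SVP in the gas phase for the hydrogen member, 69.5 kcal/mol, is higher than that for the methyl member, 66.8 kcal/mol. On the size of the difference, the blind forecast of 2.0 kcal/mol for the gap by which the methyl member would lie below the other, both barriers taken in electronic energy above the minimum at the reactant end of the path at ωB97M-V/def2-TZVP//B3LYP-D3(BJ)/def2-SVP in the gas phase, came out 0.7 kcal/mol too small, which counts as a hit. Set directly side by side, the barrier in electronic energy above the minimum at the reactant end of the path at ωB97M-V/def2-TZVP//B3LYP-D3(BJ)/def2-SVP in the gas phase of the methyl member lies 2.7 kcal/mol below that of the hydrogen member.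

Now the transition states, where the reacting atoms form a ring of four atoms. A note on terms: bond orders are Wiberg bond orders in the IAO basis and charges are IAO charges, at B3LYP-D3(BJ)/def2-SVP. The bond at the varied carbon is C9-C4. In the calculation, at the transition state of the hydrogen member, C9-C4 is further along than C9-O2, and at the transition state of the hydrogen member, C8-O2 is less advanced than C9-C4. Turning to the other one, at the transition state of the methyl member, C9-O2 is less advanced than C9-C4, and at the transition state of the methyl member, C8-O2 is less advanced than C9-C4. As for the place on the path, the transition state is late in both members. For the carbon that bears the group, the charge on C4 at the transition state of the methyl member, -0.09 e, is more positive than that at the transition state of the hydrogen member, -0.25 e. For the remaining descriptors, the two members are about the same in the mean share of their change in bond order that the three forming and breaking bonds have made, the charge on C9, the charge on O2, the charge on C8 and the synchronicity, all at the transition state. Where each step ends: the reaction energy in electronic energy between the minima at the two ends of the path at ωB97M-V/def2-TZVP//B3LYP-D3(BJ)/def2-SVP in the gas phase for the methyl member, 39.7 kcal/mol, is lower than that for the hydrogen member, 42.6 kcal/mol.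

A check at the level of the geometries themselves. The computed profile shows a barrier for the hydrogen member of 69.1 kcal/mol in electronic energy above the minimum at the reactant end of the path at B3LYP-D3(BJ)/def2-SVP in the gas phase. Its counterpart has a barrier for the methyl member of 66.6 kcal/mol in electronic energy above the minimum at the reactant end of the path at B3LYP-D3(BJ)/def2-SVP in the gas phase.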